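`CCOC(=O)/[CH:2]=[CH:1]/[O:5][CH2:4][C:3]#[CH:7]>>CCOC(=O)[C@H:2]([CH:7]=[C:3]=[CH2:4])[CH:1]=[O:5]`

`FC(F)(F)c1ccc(/[CH:2]=[CH:1]/[O:5][CH2:4][C:3]#[CH:7])cc1>>FC(F)(F)c1ccc([C@@H:2]([CH:7]=[C:3]=[CH2:4])[CH:1]=[O:5])cc1`

The two reactions drawn here belong to one class: read from left to right, each is a propargyl Claisen-type [3,3]-sigmatropic rearrangement to an allene.

One group separates the two structures: the substituent on C2 is an ethoxycarbonyl group in the ethoxycarbonyl member and a 4-(trifluoromethyl)phenyl group in the 4-(trifluoromethyl)phenyl member. The ester group is joined to C2 through its carbonyl carbon. The aryl group is joined to C2 through a ring carbon, and its trifluoromethyl group stands para to that carbon. Each reactant is a propargyl vinyl ether. O5 links the alkene carbon C1 to the methylene carbon C4, C1 is double-bonded to C2, and C4 carries the alkyne C3-C7, whose end carbon C7 bears one hydrogen. In both reactions the bond C2-C7 forms and the bond O5-C4 breaks in the same step, and the reacting atoms of the transition state form a ring of six atoms. C1-O5 rises to a double bond, C2-C1 drops to a single bond, C4-C3 rises to a double bond, and C3-C7 drops from a triple to a double bond. The varied group therefore sits directly on C2, an atom that gains a bond. Each product is an aldehyde and an allene: C1 and O5 make up the formyl group, and C7, C3 and C4 make up the allene, with C4 as its methylene end. C2 is now a stereocentre bearing hydrogen, the formyl group, the allene carbon C7 and the varied group.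

The kind of energy and the medium stay the same throughout: electronic energy, in the gas phase; two barriers that lie 1.0 kcal/mol or less apart count as too close to call; the zero of both barriers is the reactant at its lowest located minimum; each structure is the one optimised at B3LYP-D3(BJ)/def2-SVP, whatever the level of its energy.

The barriers at B3LYP-D3(BJ)/def2-SVP are 30.2 kcal/mol for the ethoxycarbonyl member and 27.1 kcal/mol for the 4-(trifluoromethyl)phenyl member, a gap of 3.1 kcal/mol with the 4-(trifluoromethyl)phenyl member as the lower.

For the ethoxycarbonyl member the barrier at B3LYP-D3(BJ)/def2-TZVP is 29.0 kcal/mol, for the 4-(trifluoromethyl)phenyl member it is 25.5 kcal/mol, a gap of 3.5 kcal/mol with the 4-(trifluoromethyl)phenyl member as the lower.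

The ethoxycarbonyl member's barrier moves by -1.2 kcal/mol from B3LYP-D3(BJ)/def2-SVP to B3LYP-D3(BJ)/def2-TZVP, the 4-(trifluoromethyl)phenyl member's by -1.6 kcal/mol; the gap between the two, counted as the 4-(trifluoromethyl)phenyl member's barrier less the ethoxycarbonyl member's, changes from -3.1 kcal/mol to -3.5 kcal/mol, by 0.4 kcal/mol.

Across 79 counted pairs of 54 reactions in this class, a single barrier moves by a median of 1.2 kcal/mol, the gap of a pair by a median of 0.3 kcal/mol, signs left aside; eight of ten gaps keep within 0.4 kcal/mol; where the gap is called at B3LYP-D3(BJ)/def2-SVP, in 64 pairs, the order holds at B3LYP-D3(BJ)/def2-TZVP in 64, turns in none and is too close to call in none; this pair is among those counted.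

When a further pair of the class is taken up, carry the gap over from B3LYP-D3(BJ)/def2-SVP to B3LYP-D3(BJ)/def2-TZVP unchanged and allow 0.4 kcal/mol, which covers eight cases of ten; against a gap's 0.3 kcal/mol, a barrier's own median move is 1.2 kcal/mol: twice as much or more; the 0.4 kcal/mol comes from the spread of the gaps' moves and holds nothing of the error of either level.

The gap of this pair moves by 0.4 kcal/mol, which lies within the 0.4 kcal/mol of eight in ten; and the order stands: the lower barrier is the 4-(trifluoromethyl)phenyl member's at B3LYP-D3(BJ)/def2-SVP and at B3LYP-D3(BJ)/def2-TZVP.

How often such an estimate holds was counted on some computed cases of the class; for further cases it may hold less often.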